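At the reactant end of the path stand two partners, the aryl azide `Fc1cccc([N:6]=[N+:5]=[N-:4])c1` and the alkene `C[C:1](C)=[CH:8]OC(F)(F)F`. In the azide, N6 carries a benzene ring with a fluorine meta to the azide group and is joined to the central N5, which bears the formal positive charge; the terminal N4 bears the formal negative charge. In the alkene, C1 carries two methyl groups, C8 carries one hydrogen and, through oxygen, the trifluoromethyl group, and C1 and C8 share the double bond. The product side of the drawing is `C[C:1]1(C)[N:6](c2cccc(F)c2)[N:5]=[N:4][C@@H:8]1OC(F)(F)F`.

As drawn, from left to right, this step is a 1,3-dipolar cycloaddition of an azide to an alkene.

The product holds a five-membered ring of three nitrogen and two carbon atoms. It runs from C1 through N6, N5, N4 and C8 back to C1. N6 keeps the aryl ring, C1 keeps its two methyl groups, and C8 keeps its hydrogen and its oxygen substituent, and is a stereocentre as drawn. Read across the drawing, two bonds form: N6-C1 joins the aryl-bearing nitrogen to the carbon with the two methyl groups, and N4-C8 joins the terminal nitrogen to the carbon bearing oxygen. C1-C8 drops to a single bond, and N6-N5 drops to a single bond.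

Bond orders are Wiberg bond orders in the IAO basis. Energies are given in electronic energy at B3LYP-D3(BJ)/def2-SVP in the gas phase and a barrier is counted from the complex of the two partners, unless something else is named. The path has a single stage.

The atoms to watch on the climb are N6 with C1 and N4 with C8: once 24% of the stretch of the path in which the bonds change lies behind, the electronic energy at B3LYP-D3(BJ)/def2-SVP in the gas phase has come to 23.2 kcal/mol above the complex of the two partners; N6-C1 measures 2.35 Å (bond order 0.15), N4-C8 measures 2.26 Å (0.20).

Where does the transition state lie? The transition state comes at 39% of the stretch of the path in which the bonds change. How high does it stand? The calculation gives a barrier of 25.3 kcal/mol in electronic energy above the complex of the two partners at B3LYP-D3(BJ)/def2-SVP in the gas phase. Beside it stands a barrier of 29.3 kcal/mol in electronic energy above the complex of the two partners at ωB97M-V/def2-TZVP//B3LYP-D3(BJ)/def2-SVP in the gas phase. How far have the two forming bonds come at the transition state? The two forming bonds have made 34% of their change in bond order at the transition state, on average: by that measure (under 40% early, over 60% late) it is early; where it lies on the way, in per cent of the stretch, is another measure.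

On the descent, attention returns to N6 with C1 and N4 with C8: once 49% of the stretch of the path in which the bonds change lies behind, the electronic energy at B3LYP-D3(BJ)/def2-SVP in the gas phase has come to 24.2 kcal/mol above the complex of the two partners; N6-C1 measures 2.14 Å (bond order 0.38), N4-C8 measures 1.96 Å (0.52).

From the point at 49% of that stretch the energy has 40.0 kcal/mol yet to fall to the minimum at the product end of the path. The whole path carries a reaction energy of -15.8 kcal/mol in electronic energy between the minima at the two ends of the path at B3LYP-D3(BJ)/def2-SVP in the gas phase.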